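Student: What actually happens, bond by bond, when this azide meets this alkene, and how high is the barrier?

Tutor: Good question, and we can begin with the drawing alone. Take the azide first, `C=C[N:7]=[N+:2]=[N-:9]`. Its three nitrogens run in a chain: N7, then N2, then N9. N7 carries a vinyl group, N2 stands in the middle with the formal positive charge, and N9 is the end atom with the formal negative charge. Now the alkene, `COC(=O)O[CH:4]=[C:3](C)C`. Its double bond joins C4 and C3. C4 bears one hydrogen and the oxygen of the carbonate group, and C3 bears two methyl groups. So the two ends of the alkene differ: one has a hydrogen and an oxygen, the other has two methyl groups.

Put the two molecules side by side and you have the reaction as drawn: `C=C[N:7]=[N+:2]=[N-:9].COC(=O)O[CH:4]=[C:3](C)C>>C=C[N:7]1[N:2]=[N:9][C:3](C)(C)[C@H:4]1OC(=O)OC`. Reading across the arrow, two bonds form, N7-C4 and N9-C3. C4-C3 drops to a single bond, and N7-N2 drops to a single bond. The vinyl group stays on N7, and the carbonate group stays on C4. The product holds a ring of five atoms. In that ring, N7 sits between N2 and C4, and C3 sits between C4 and N9.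

The step drawn here, read from left to right, is a 1,3-dipolar cycloaddition of an azide to an alkene.

To follow the path, we need the ground rules for the numbers. What follows is electronic energy at B3LYP-D3(BJ)/def2-SVP in the gas phase, with each barrier counted from the complex of the two partners, wherever nothing else is named. In the same way, the bond orders are of Wiberg's kind, in the IAO basis.

Start with the atoms that are to be joined in pairs, N7 with C4 and N9 with C3. 4% into the stretch of the path in which the bonds change, the electronic energy at B3LYP-D3(BJ)/def2-SVP in the gas phase stands at 12.8 kcal/mol above the complex of the two partners; N7-C4 is 2.47 Å long (bond order 0.06), N9-C3 is 2.54 Å long (0.06).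

Next, how high is the top of the path? The calculation gives a 20.9 kcal/mol barrier at B3LYP-D3(BJ)/def2-SVP in the gas phase, in electronic energy, above the complex of the two partners. Right beside it stands a 26.1 kcal/mol barrier at ωB97M-V/def2-TZVP//B3LYP-D3(BJ)/def2-SVP in the gas phase, in electronic energy, above the complex of the two partners.

Where does the transition state lie on the way? 40% of the stretch of the path in which the bonds change lies before the transition state. And how far have the bond changes come at that point? Judged by how far the bond changes have come at the transition state, 34% on average (under 40% early, over 60% late), the transition state is early; the per cent of the stretch says where it lies on the way, which is another measure. As for the shape of the path, the path runs in one stage.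

Beyond the transition state, the atoms to watch are the same pairs, N7 with C4 and N9 with C3. 76% into the stretch of the path in which the bonds change, the electronic energy at B3LYP-D3(BJ)/def2-SVP in the gas phase stands at 5.9 kcal/mol above the complex of the two partners; N7-C4 is 1.84 Å long (bond order 0.70), N9-C3 is 1.67 Å long (0.81). The path goes on beyond the point at 76% of that stretch: the energy there is still 29.3 kcal/mol above the minimum at the product end of the path. The step as a whole has a reaction energy of -23.4 kcal/mol at B3LYP-D3(BJ)/def2-SVP in the gas phase, in electronic energy, between the minima at the two ends of the path.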